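`C=[C:6](C)[CH:7](C)[C:8](O)(O)[NH2:4]`

The bonds to be made and broken among C6, C7, C8 and N4 are read off the reaction `C=[C:6](C)[CH:7](C)[C:8](O)(O)[NH2:4]>>C[CH:7]=[C:8](O)O.C=[C:6](C)[NH2:4]`. The bonds that change in this step: a carbon-nitrogen bond forms, a carbon-carbon bond breaks, a carbon-nitrogen bond breaks and a carbon-carbon single bond becomes a double bond; the members of its class, steps that start from one molecule, drawn from two public data sets and recomputed here, share this pattern. The class takes in which changing bonds share an atom and leaves out all else in a structure; in size the members go up to 10 non-hydrogen atoms. The reactant `C=[C:6](C)[CH:7](C)[C:8]([NH2:4])(O)O` is a single open-chain molecule. C8 carries the amino nitrogen N4, two hydroxyl groups and C7, and it bears no hydrogen. C7 stands between C8 and C6 and bears one hydrogen and a methyl group. C6 is an alkene carbon: it bears a methyl group and is doubly bonded to a terminal methylene carbon. N4 carries two hydrogens. C6-N4 forms between atoms that are separated in the reactant by C7 and C8, while C7-C6 breaks and C8-N4 breaks. At the saddle point the reacting atoms C6, C7, C8 and N4 form a ring of four atoms. The chain parts into two molecules. In `C[CH:7]=[C:8](O)O`, C8-C7 rises to a double bond, and C8 now bears its two hydroxyl groups on an alkene carbon. In the enamine `C=[C:6](C)[NH2:4]`, C6 now bears the amino group N4 in place of C7. Electronic energies in the gas phase, barriers from the minimum at the reactant end of the path; both levels on geometries from B3LYP-D3(BJ)/def2-SVP. From M06-2X/def2-TZVP to ωB97M-V/def2-TZVP this step's barrier goes from 79.2 kcal/mol to 78.9 kcal/mol: by -0.3 kcal/mol. For that change the class's median is +0.1 kcal/mol over 419 steps computed alike; eight of ten lie between -1.2 kcal/mol and +1.2 kcal/mol; this step lies inside that span. In the median the class hardly moves, by +0.1 kcal/mol: what matters is the allowance; the barrier at ωB97M-V/def2-TZVP of a next step computed alike is estimated by its barrier at M06-2X/def2-TZVP with the class's median added, give or take 1.3 kcal/mol: of the steps counted, eight of ten or more bear that out. If nothing is added, this step's barrier at M06-2X/def2-TZVP is 0.3 kcal/mol off the one at ωB97M-V/def2-TZVP; once the median is added the distance is 0.4 kcal/mol (the sum: 79.3 kcal/mol): within the allowance; on this step the median added makes the miss larger, not smaller. The 419 steps counted include this step.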